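`C[Si](C)(C)[N:3]=[N+:2]=[N-:5].C/[CH:7]=[CH:1]/C>>C[Si](C)(C)[N:3]1[N:2]=[N:5][C@H:1](C)[C@H:7]1C`

`C[Si](C)(C)[N:3]=[N+:2]=[N-:5].CO/[CH:7]=[CH:1]/C>>CO[C@H:7]1[N:3]([Si](C)(C)C)[N:2]=[N:5][C@@H:1]1C`

The two reactions shown share their class: either one, taken from left to right as drawn, is a 1,3-dipolar cycloaddition of an azide to an alkene.

Same in the methyl member and the methoxy member: the left-hand side is two separate molecules, trimethylsilyl azide and an alkene. The azide is the chain N3, N2, N5, with the trimethylsilyl group on N3, a positive formal charge on N2 and a negative one on N5. The alkene has its double bond between C7 and C1, and C1 carries a methyl group. The right-hand side is one molecule, built on a five-membered ring of N3, N2, N5, C1 and C7, and it has no formal charges. Two new bonds close that ring: N3-C7 and N5-C1. N3-N2 drops to a single bond, and C7-C1 drops to a single bond. Nothing breaks outright. The one group that changes is the one on C7: a methyl group in the methyl member, a methoxy group, attached through its oxygen, in the methoxy member. On the left-hand side it stands on an alkene carbon, directly on an atom whose bonds change. On the right-hand side it is on C7 as well, now a ring carbon bonded to N3 and C1.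

Both reaction energies are defined alike: the difference between the separate, relaxed molecules of the two sides, with the left-hand side subtracted; structures are not part of the comparison: reactants and products are the gas-phase ones in both media; the four reaction energies are electronic energies, computed at B3LYP-D3(BJ)/def2-SVP; two reaction energies within 1.0 kcal/mol of each other are too close to call; otherwise the more negative one is named as the lower.

The methyl member has a reaction energy of -22.1 kcal/mol in the gas phase, the methoxy member one of -24.2 kcal/mol, so that the methoxy member lies 2.1 kcal/mol lower.

In a conductor-like polarizable continuum model of toluene, -22.9 kcal/mol is computed as the reaction energy of the methyl member, -24.5 kcal/mol as that of the methoxy member: the methoxy member is lower in reaction energy by 1.6 kcal/mol.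

The difference, the methoxy member's reaction energy less the methyl member's, is what a formal exchange would cost or give: the methoxy member's reaction forwards together with the methyl member's backwards.

The methyl member's reaction energy shifts by -0.8 kcal/mol between the gas phase and the conductor-like model of toluene; the methoxy member's shifts by -0.3 kcal/mol; with its sign, the difference is -2.1 kcal/mol before and -1.6 kcal/mol after the change, 0.5 kcal/mol apart.

From 758 reactions of this class 837 pairs were formed and counted: this change of medium shifts a reaction energy by 0.5 kcal/mol and the difference within a pair by 0.3 kcal/mol, median sizes; in eight pairs out of ten the difference changes by at most 0.7 kcal/mol; a lower member is named in the gas phase in 574 pairs; in the conductor-like model of toluene that member stays lower in 541, gives way in none, and the call is too close in 33; the pairs counted for the class include this pair.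

For one more pair from the class, no correction is applied: the difference in the gas phase is taken over in the conductor-like model of toluene, and eight times out of ten that misses by 0.7 kcal/mol or less; in 541 of the 574 ranked pairs the lower member stays the same; for a single reaction energy the median shift is 0.5 kcal/mol: above a difference's 0.3 kcal/mol, yet under twice that; the counts compare one setting with the other and give no verdict on the continuum model.

This pair's own difference changes by 0.5 kcal/mol between the two settings, within the rule's 0.7 kcal/mol; in the gas phase as in the conductor-like model of toluene, the lower reaction energy belongs to the methoxy member.

How often such an estimate holds was counted on some computed cases of the class; for further cases it may hold less often.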